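`[Au+:5]<-1(<-[C:4](#[C:3]1c1cc(cnc1[NH2:1])-c1nc2c(scc2)c(n1)N1C[C@@H]2CC[C@H](C1)O2)C)<-[P:2](C(C)(C)C)(C(C)(C)C)c1ccccc1-c1ccccc1`

Two groups sit next to the gold, Au5: the phosphine through P2, and the alkyne through C3 and C4. Here is the step: `[Au+:5]<-1(<-[C:4](#[C:3]1c1cc(cnc1[NH2:1])-c1nc2c(scc2)c(n1)N1C[C@@H]2CC[C@H](C1)O2)C)<-[P:2](C(C)(C)C)(C(C)(C)C)c1ccccc1-c1ccccc1>>[Au:5]([C:3]1c2cc(-c3nc(N4C[C@@H]5CC[C@H](C4)O5)c4c(ccs4)n3)cnc2[NH2+:1][C:4]=1C)<-[P:2](c1ccccc1-c1ccccc1)(C(C)(C)C)C(C)(C)C`. OrbMol v2 (a neural network potential) produced energies and structures. Arrows in the drawing mark atoms through which ligands lend electrons to the metal, and neighbouring carbons with arrows are held side-on as one unit. In the starting complex Au5 carries a biphenylyl di-tert-butylphosphine. The alkyne joins C3 to a pyridine ring, and C4 carries a methyl group. On the pyridine, the carbon bonded to C3 sits next to the carbon that bears the amino nitrogen, N1. The same ring also carries a thienopyrimidine with an oxygen-bridged bicyclic amine, and that part keeps all its bonds through the step. What happens here is the closure of a five-membered ring by a neighbouring heteroatom on a gold-bound alkyne. In the drawing C4-N1 forms while Au5-C4 breaks. The end drawing has a new ring fused to the pyridine, with gold on C3 and N1 still carrying its hydrogens.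

How far along is each of the moving contacts at the top? At the top C4-N1 is 2.28 Å, at the finish 1.52 Å. At the outset Au5-C4 is 2.29 Å, at the top 2.75 Å, at the finish 3.09 Å. What does gold do with C3 meanwhile? At the outset Au5-C3 is 2.29 Å, at the top 2.10 Å, at the finish 2.06 Å. Does the alkyne still look like an alkyne at the top? C3-C4 reads 1.26 Å at the top, against 1.23 Å at the outset and 1.34 Å at the finish. How does the angle at C3 open up? The angle Au5-C3-C4 reads 107° at the top, against 74° at the outset and 129° at the finish. Does P2 stay opposite C3 on gold? The angle P2-Au5-C3 moves from 174° at the top to 175° at the finish.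

Now the energies. OrbMol v2 approximates ωB97M-V/def2-TZVPD; a small network trained at that level on similar steps corrected the electronic energies. The complex is a singly charged cation, computed without a counterion. Numbers mean gas-phase electronic energy, measured from the first minimum, where nothing else is named. The step takes a climb of 19.1 kcal/mol in electronic energy to the saddle point. One starting conformer underlies the barrier. The second minimum sits 2.4 kcal/mol below the first in electronic energy. Also on the page is 21.5 kcal/mol in electronic energy for the reverse step. Alongside these stands a free energy barrier of 19.0 kcal/mol at 298 K and one atmosphere (low modes after Grimme). The thermal terms were taken from the uncorrected potential. In free energy at 298 K the end lies at 0.8 kcal/mol against the start. The electronic energies hold no zero-point energy. The other steps of the cycle were not calculated.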